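Start with what sits around the reacting atoms in `C[C@@H:7](F)/[CH:8]=[CH:3]\[CH:6]=[CH2:4]`. C7 carries a methyl group, a fluorine and the hydrogen H7. It is joined to C8, and from there a chain of four carbons runs on: C8, C3, C6 and the terminal methylene carbon C4. As drawn, C8 and C3 share a double bond, and so do C6 and C4. The C8-C3 double bond is the cis one, which puts C7 and C6 on the same side of it.

The product is `C/[C:7](F)=[CH:8]/[CH:3]=[CH:6]\[CH3:4]`. Reading one structure against the other, H7 has moved from one end of the five-carbon chain to the other. The bond H7-C7 breaks and the bond H7-C4 forms, turning the methylene end into a methyl group. The double bonds move along by one position. C7-C8 rises to a double bond, and C3-C6 rises to a double bond. C8-C3 drops to a single bond, and C6-C4 drops to a single bond. The fluorine now stands on a double-bonded carbon. No other atom changes its neighbours.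

How high is the climb for this hydrogen shift, and how much does the number depend on the level chosen for the energy? One convention is needed here: barriers are counted from the reactant at its lowest located minimum; unless something else is named they are given in electronic energy, in the gas phase, at B3LYP-D3(BJ)/def2-SVP. The saddle point and both minima were optimised at that level.

The shifts come ahead of the barriers themselves. Going to the M06-2X level, set against B3LYP-D3(BJ)/def2-SVP, M06-2X/6-31G(d)//B3LYP-D3(BJ)/def2-SVP raises the barrier, counted from the reactant at its lowest located minimum, by 2.8 kcal/mol, both in electronic energy in the gas phase. Next in the row, set against B3LYP-D3(BJ)/def2-SVP, PBE0-D3(BJ)/def2-TZVP//B3LYP-D3(BJ)/def2-SVP lowers the barrier, counted from the reactant at its lowest located minimum, by 1.2 kcal/mol, both in electronic energy in the gas phase. For the remaining level, set against B3LYP-D3(BJ)/def2-SVP, ωB97X-D/def2-SVP//B3LYP-D3(BJ)/def2-SVP raises the barrier, counted from the reactant at its lowest located minimum, by 1.6 kcal/mol, both in electronic energy in the gas phase.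

What do the barriers come to? According to the calculation, with the saddle point and the minima on both sides kept as optimised at B3LYP-D3(BJ)/def2-SVP, the barrier in electronic energy above the reactant at its lowest located minimum in the gas phase comes to 34.5 kcal/mol at B3LYP-D3(BJ)/def2-SVP, 37.3 kcal/mol at M06-2X/6-31G(d), 33.3 kcal/mol at PBE0-D3(BJ)/def2-TZVP and 36.1 kcal/mol at ωB97X-D/def2-SVP.

What does the reaction energy do across the same levels? At the geometry's own level the calculation gives a -7.2 kcal/mol reaction energy in electronic energy between the separate, relaxed molecules of the two sides at B3LYP-D3(BJ)/def2-SVP in the gas phase. The next level gives a -7.4 kcal/mol reaction energy in electronic energy between the separate, relaxed molecules of the two sides at M06-2X/6-31G(d)//B3LYP-D3(BJ)/def2-SVP in the gas phase. Then comes a -8.0 kcal/mol reaction energy in electronic energy between the separate, relaxed molecules of the two sides at PBE0-D3(BJ)/def2-TZVP//B3LYP-D3(BJ)/def2-SVP in the gas phase. The row ends with a -7.6 kcal/mol reaction energy in electronic energy between the separate, relaxed molecules of the two sides at ωB97X-D/def2-SVP//B3LYP-D3(BJ)/def2-SVP in the gas phase.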